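Which bonds change in this step, how far is its barrier corrected, and what margin belongs on a further step of its class?

In `C[CH:8](C)[N+:3](O[O-:2])=[CH2:1]>>C[CH:8](C)[O:2]O[N:3]=[CH2:1]` the nitrogen N3 bears a positive formal charge and an isopropyl group, joined through its central carbon C8, which carries two methyl groups and one hydrogen. N3 also bears a methylene end, C1, held by a double bond, and a chain of two oxygens whose terminal atom, O2, bears the negative formal charge. A class here gathers steps in which the same bonds change; in this step a carbon-oxygen bond forms and a carbon-nitrogen bond breaks; its fellow members are steps that start from one molecule, from a public data set, recomputed here. Membership goes by the changing bonds and by which of them share an atom, not by what else the molecule bears; the largest member has 10 non-hydrogen atoms.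

The reactant is one molecule with two separated formal charges and no net charge. An inner oxygen stands between N3 and O2, and the oxygen-oxygen link is its bond to O2. Both reacting centres, N3 and O2, are therefore one atom apart, and C8 is the atom they share in this change. As drawn, two bonds change: C8-N3 breaks and C8-O2 forms in the same step. New in the product is the C8-O2 bond: O2 now bears C8 and the inner oxygen, N3 bears the inner oxygen and C1, and neither atom carries a formal charge.

In this class one molecule passes through the saddle point; its barriers here are measured from the minimum at the reactant end of the path, at B3LYP-D3(BJ)/def2-SVP, on that level's own geometries and harmonic frequencies, the gas ideal at 1 atm, 298.15 K. A free energy of activation holds more than the electronic barrier: the changes in zero-point energy and thermal enthalpy, and the entropy change times minus the temperature. In electronic energy the barrier is 31.8 kcal/mol, in free energy 29.7 kcal/mol: this step's correction comes to -2.1 kcal/mol. One molecule keeps its translation and nearly all its rotation: the entropy term alone comes to -0.5 kcal/mol. Counted over 137 of the class's steps, the correction has a median of -2.3 kcal/mol; the middle four fifths reach from -3.4 kcal/mol to -0.6 kcal/mol; the step told here lies inside that range. For a further step of the class: its electronic barrier less 2.3 kcal/mol, margin 1.7 kcal/mol: enough in at least four of five counted steps. Here: 29.5 kcal/mol with the median correction, 29.7 kcal/mol by the calculation: 0.2 kcal/mol apart, inside the margin.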